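A: Start with the ring as drawn, in `C[N:5]1[C:9](=[O:6])[C:7](=O)[C:2](Cl)=[C:3]1c1ccccc1F`. It has five members. N5 carries a methyl group, C2 carries a chlorine, and C3 carries the aryl group. C9 and C7 are neighbouring carbonyl carbons; C9 holds O6 and stands between N5 and C7.

B: And what happens to that ring?

A: The reaction reads `C[N:5]1[C:9](=[O:6])[C:7](=O)[C:2](Cl)=[C:3]1c1ccccc1F>>C/[N:5]=[C:3](\c1ccccc1F)[C:2](Cl)=[C:7]=O.[C-:9]#[O+:6]`. Two bonds break, N5-C9 and C9-C7, and C9 leaves with O6 as carbon monoxide. N5-C3 rises to a double bond, C7-C2 rises to a double bond, C9-O6 rises to a triple bond, and C2-C3 drops to a single bond. What stays behind is the open-chain imine with a ketene end, `C/N=C(/C(Cl)=C=O)c1ccccc1F`.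

B: What differs between the two members?

A: One group. The 2-fluorophenyl ring on C3 is replaced by a pentafluorophenyl ring, giving `C[N:5]1[C:9](=[O:6])[C:7](=O)[C:2](Cl)=[C:3]1c1c(F)c(F)c(F)c(F)c1F`. C3 stands in neither breaking bond, but it is bonded to N5, and N5 is an end of N5-C9.

B: What would one expect from the structures alone?

A: The forecaster reasoned that the enamine half of the ring would supply the push that expels C9. It reasoned that the pentafluorophenyl ring would drain electron density from C3 and weaken that push. The forecaster expected this ring to give the forming imine less conjugative support as well. It expected the extra room on opening to help the pentafluorophenyl member a little. The forecaster concluded that the 2-fluorophenyl member would have the lower barrier, and it guessed a figure for the gap.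

B: Now the barriers.

A: Barriers are counted from the reactant at its lowest located minimum; unless something else is named they are given in electronic energy, in the gas phase, at ωB97M-V/def2-TZVP//B3LYP-D3(BJ)/def2-SVP. The blind forecast that the 2-fluorophenyl member would have the lower barrier does not hold: the barrier in electronic energy above the reactant at its lowest located minimum at ωB97M-V/def2-TZVP//B3LYP-D3(BJ)/def2-SVP in the gas phase for the pentafluorophenyl member, 45.6 kcal/mol, is lower than that for the 2-fluorophenyl member, 47.4 kcal/mol.

B: And the difference between them?

A: The barrier in electronic energy above the reactant at its lowest located minimum at ωB97M-V/def2-TZVP//B3LYP-D3(BJ)/def2-SVP in the gas phase of the 2-fluorophenyl member lies 1.8 kcal/mol above that of the pentafluorophenyl member. The blind forecast of 1.5 kcal/mol for the gap by which the 2-fluorophenyl member would lie below the other, both barriers taken in electronic energy above the reactant at its lowest located minimum at ωB97M-V/def2-TZVP//B3LYP-D3(BJ)/def2-SVP in the gas phase, came out 3.3 kcal/mol too large.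

B: Look inside the two transition states, then. What do N5-C9 and C9-C7 look like there, and what sits on N5, C9 and C7?

A: The charges are IAO charges and the bond orders are of Wiberg's kind, in the IAO basis, at B3LYP-D3(BJ)/def2-SVP. The two members are about the same in the mean share of their change in bond order that the two breaking bonds have made, the charge on N5, the charge on C9, the charge on C7 and the synchronicity, all at the transition state.

B: Where on the path does each saddle point stand?

A: The transition state is late in both members.

B: And where does the step end, with the open chain and carbon monoxide apart?

A: The reaction energy in electronic energy between the separate, relaxed molecules of the two sides at ωB97M-V/def2-TZVP//B3LYP-D3(BJ)/def2-SVP in the gas phase for the pentafluorophenyl member, 33.5 kcal/mol, is lower than that for the 2-fluorophenyl member, 36.0 kcal/mol.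

B: Lastly, the energies from the method that gave the geometries?

A: The barrier in electronic energy above the reactant at its lowest located minimum at B3LYP-D3(BJ)/def2-SVP in the gas phase for the 2-fluorophenyl member, 50.2 kcal/mol, is higher than that for the pentafluorophenyl member, 48.2 kcal/mol.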